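`COC(=O)C[C:8]1=[C:4](C)[CH2:6]S[CH2:5]1`

The reactant holds a five-membered ring with one sulfur atom. C8 and C4 are joined by a double bond. C4 carries a methyl group, and C8 carries a methylene that leads on to a methyl ester group. Beside them stand the two saturated ring carbons: C6, bonded to C4 and the sulfur, bears H6, and C5, bonded to C8 and the sulfur, bears H5. The step as drawn is `COC(=O)C[C:8]1=[C:4](C)[CH2:6]S[CH2:5]1>>COC(=O)C[c:8]1[c:4](C)[cH:6]s[cH:5]1.[H][H]`. As drawn, from left to right, this step is a loss of dihydrogen from a five-membered ring (a 1,4-elimination across the ring). The H6-C6 and C5-H5 bonds break and H6-H5 forms. In the drawn ring, C6-C4 and C8-C5 rise to double bonds, and C4-C8 drops to a single bond.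

The forecaster reasoned that the barrier would come from two strong carbon-hydrogen bonds that would have to stretch before the new hydrogen-hydrogen bond could repay the cost. The methyl and ester-bearing groups were expected to lie too remote from the departing hydrogens to matter much. The forecaster concluded that the two carbon-hydrogen bonds should lengthen nearly in step with the hydrogen-hydrogen bond forming in the same motion. The forecaster assumed the reaction to be close to thermoneutral electronically, so the transition state should lie roughly midway. The path was expected to run as one smooth stage with no intermediate-like plateau.

Now the path itself. Unless something else is named, barriers are counted from the minimum at the reactant end of the path and given in electronic energy, in the gas phase, at B3LYP-D3(BJ)/def2-SVP. The bond orders are of Wiberg's kind, in the IAO basis. The atoms to watch are H6 and H5, with their bonds to C6 and C5. 7% of the way along the stretch of the path in which the bonds change, the electronic energy at B3LYP-D3(BJ)/def2-SVP in the gas phase lies 36.1 kcal/mol above the minimum at the reactant end of the path; H6-H5 measures 1.52 Å (bond order 0.06), H6-C6 measures 1.23 Å (0.85), C5-H5 measures 1.24 Å (0.85).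

Where does the transition state lie? The transition state is reached at 36% of the stretch of the path in which the bonds change. C5-H5 and H6-C6 are about equally far along at the transition state. The climb to this saddle point comes out as a barrier of 63.9 kcal/mol above the minimum at the reactant end of the path, in electronic energy at ωB97M-V/def2-TZVP//B3LYP-D3(BJ)/def2-SVP in the gas phase. The path's own profile has a barrier of 61.0 kcal/mol above the minimum at the reactant end of the path, in electronic energy at B3LYP-D3(BJ)/def2-SVP in the gas phase. The blind forecast of 45.0 kcal/mol for the barrier in electronic energy above the minimum at the reactant end of the path at B3LYP-D3(BJ)/def2-SVP in the gas phase proved 16.0 kcal/mol too low. For the position of the saddle point, the blind forecast that the transition state would be central holds: early or late is judged here by the bond orders: on average the three forming and breaking bonds have come 49% of their way at the transition state (early under 40%, late over 60%), which makes it central; the place on the way, in per cent of the stretch, is a second measure.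

Do the bonds change together or one after the other? The blind forecast that the two bonds would change together along the path holds: along the path H6-C6 and H6-H5 change together. Along the path C5-H5 and H6-C6 change together. As for the shape of the profile, the blind forecast that the path would run in one stage holds: the path runs in one stage.

Beyond the saddle point the atoms to look at are again H6 and H5. 49% of the way along the stretch of the path in which the bonds change, the electronic energy at B3LYP-D3(BJ)/def2-SVP in the gas phase lies 58.1 kcal/mol above the minimum at the reactant end of the path; H6-H5 measures 0.90 Å (bond order 0.65), H6-C6 measures 1.67 Å (0.27), C5-H5 measures 1.68 Å (0.27). The point at 49% of that stretch is not the path's end: its energy stands 43.2 kcal/mol above the minimum at the product end of the path. The calculation gives a reaction energy of 14.9 kcal/mol between the minima at the two ends of the path, in electronic energy at B3LYP-D3(BJ)/def2-SVP in the gas phase. At this level the step is more uphill than the nearly thermoneutral reaction that the forecaster assumed.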